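`F[C:8]([CH:3]=[CH2:4])=[CH2:6].CO[C:1]1=[CH:9]CCC1=O>>CO[C@:1]12C(=O)CC[C@H:9]1[CH2:4][CH:3]=[C:8](F)[CH2:6]2`

`F[C:8]([CH:3]=[CH2:4])=[CH2:6].C[C:1]1=[CH:9]CCC1=O>>C[C@:1]12C(=O)CC[C@H:9]1[CH2:4][CH:3]=[C:8](F)[CH2:6]2`

Each of the two reactions drawn here, read from left to right, is a Diels-Alder reaction.

The single change between the two structures is the group on C1: a methoxy group, bound through its oxygen, in the methoxy member, and a methyl group in the methyl member. All else in the drawings is common to both. The diene is a butadiene with a fluorine on C8, one of its two inner carbons; its chain runs C6, C8, C3, C4, with C6 and C4 as the methylene ends. The dienophile is a cyclopentenone, a five-membered ring whose double bond joins C1 and C9, with the ketone carbon bonded directly to C1. Two bonds form in both reactions, C4-C9 and C6-C1, and no atom leaves. C9-C1, C4-C3 and C8-C6 each drop to a single bond, and C3-C8 rises to a double bond. The varied group stands on an atom that takes on a new bond: in each product C1 bears that group, the ketone carbon, C9 and C6, and no hydrogen. Each product is a fused bicycle, in which a new six-membered ring of C1, C9, C4, C3, C8 and C6 shares the C9-C1 bond with the five-membered ring. The fluorine stays on C8, and C1 and C9 are stereocentres as drawn.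

A barrier means, for both members, the height above the separated molecules; electronic energy and the gas phase hold for every barrier here; a gap is called only where it is larger than 1.0 kcal/mol; the geometries come from B3LYP-D3(BJ)/def2-SVP for both levels.

At B3LYP-D3(BJ)/def2-SVP the barrier is 11.7 kcal/mol for the methoxy member and 15.4 kcal/mol for the methyl member; the methoxy member's is the lower by 3.7 kcal/mol.

The methoxy member's barrier stands at 21.0 kcal/mol and the methyl member's at 22.6 kcal/mol at ωB97M-V/def2-TZVP: the methoxy member has the lower one, by 1.6 kcal/mol.

From B3LYP-D3(BJ)/def2-SVP to ωB97M-V/def2-TZVP the methoxy member's barrier moves by +9.3 kcal/mol and the methyl member's by +7.2 kcal/mol; the gap, the methyl member's barrier less the methoxy member's, goes from +3.7 kcal/mol to +1.6 kcal/mol: a move of 2.1 kcal/mol.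

With 3,504 pairs of 3,747 reactions of this class counted, the same change of level moves a barrier by 6.8 kcal/mol in the median and a pair's gap by 0.4 kcal/mol, sizes without sign; eight of ten gaps move by 0.8 kcal/mol or less; 2,050 of the pairs have a gap that is called at B3LYP-D3(BJ)/def2-SVP: at ωB97M-V/def2-TZVP the order is kept in 1,708 of these, turned round in 3 and too close to call in 339; the count holds this pair too.

Turning to a further pair of the class, take the gap at B3LYP-D3(BJ)/def2-SVP as the estimate of the gap at ωB97M-V/def2-TZVP, usually to within 0.8 kcal/mol; the barriers themselves move at least twice as far: 6.8 kcal/mol in the median against 0.4 kcal/mol; these numbers leave aside how near either level comes to the truth.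

Worked on this pair: a move of 2.1 kcal/mol, beyond the 0.8 kcal/mol that eight of ten keep; the pair's order holds: the methoxy member has the lower barrier at B3LYP-D3(BJ)/def2-SVP and at ωB97M-V/def2-TZVP.

How often such an estimate holds was counted on some computed cases of the class; for further cases it may hold less often.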